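Fix your eye on a single bond, the one joining a carbonyl carbon to an amide nitrogen, for that bond is the axis of this whole lesson. Both geometries and energies are those of OrbMol v2, which is a neural network potential. You have a series of drawings in front of you, and you will read each of them the same way. Each shows a turn around the carbon-nitrogen bond of an N-aryl amide.

Take molecule A, `Cc1[c:4]([NH:2][C:5](c2c(C(=O)N[C@@H](C)CC)nc(C)c(C)n2)=[O:1])cc(cc1)Cl`. The axis here is C5-N2. C5 carries O1 and is bonded to a pyrazine ring that also holds a pair of methyl groups and a second amide, with a branched butyl group on its nitrogen. N2 carries H2 and C4, and C4 belongs to a benzene ring with a methyl group on the neighbouring ring carbon and a chlorine further round. Which atom faces O1? The side of O1 of molecule A is held by H2 in the starting form and by C4 in the final form. Does anything else move? N2-C4 of molecule A turns as well on the way.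

Now take molecule B, `c1(ccc2n([c:10](cc2c1)[C:7](=[O:8])[N:9]([CH3:6])[c:11]1cccc(Cl)c1)C)O`. C7 carries O8 and is bonded to C10, a carbon of the nitrogen-containing ring of an indole; that indole has a methyl group on its ring nitrogen and a hydroxyl group on its benzene part. N9 carries the methyl carbon C6 and also C11, a carbon of a chlorophenyl ring. What changes sides this time? In the starting form C6 of molecule B stands on the side of O8, and in the final form C11 does. And the neighbouring bonds? C7-C10 of molecule B turns as well on the way. N9-C11 of molecule B turns as well on the way.

Last comes molecule C, `c1ssc2-c1n(-c1ccc(OC)cc1OC)c([c:14]2[NH:12][C:13](C)=[O:15])=O`. C13 is an acetyl carbon, carrying O15 and a methyl group, and N12 carries H12 and C14. C14 sits in a lactam ring fused to a ring with a pair of bonded sulfur atoms, and the lactam nitrogen holds a phenyl ring with a pair of methoxy groups. Who stands by O15? The side of O15 of molecule C is held by C14 in the starting form and by H12 in the final form. What accompanies the motion? A turn about C14-N12 of molecule C comes with the motion.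

Now the question you came for: how do the barriers rank? Values are gas-phase electronic energy, counted from the starting form. The path crosses a saddle point 15.4 kcal/mol above the start for molecule A. A single starting conformer stands behind each barrier. How far does the axis stretch on the way up? In the starting form C5-N2 of molecule A is 1.37 Å, at the top of the barrier 1.44 Å, in the final form 1.37 Å. And where does the path finish? The second minimum of molecule A sits 3.1 kcal/mol above the first. OrbMol v2 approximates ωB97M-V/def2-TZVPD. Next you climb to a saddle point 10.3 kcal/mol above the start for molecule B. What happens to the axis there? At the top of the barrier C7-N9 of molecule B comes to 1.45 Å; it is 1.37 Å in the starting form and 1.38 Å in the final form. Where does the path come to rest? The step of molecule B ends 3.5 kcal/mol above its start. A single saddle point was located in each molecule, and others may exist. Finally you cross a saddle point 20.4 kcal/mol above the start for molecule C. And the axis at that point? C13-N12 of molecule C reads 1.46 Å at the top of the barrier, against 1.36 Å in the starting form and 1.38 Å in the final form. The end point? The step of molecule C ends 6.7 kcal/mol above its start. Now set the barriers in a row. From the lowest barrier to the highest the order is molecule B, molecule A, molecule C. Look back over all the drawings. The molecules differ in more than the groups next to the axis.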